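First sight of the structures: `COC[NH2+:5][BH3-:7].FC(F)(F)[C:9](c1ccoc1)=[O:1]>>COC[NH:5][BH2:7].FC(F)(F)[C@@H:9](c1ccoc1)[OH:1]`. The forecaster thought first of the carbonyl carbon C9 and the trifluoromethyl group on it. That group should make C9 strongly electrophilic and should lower the energy of the accepting orbital. The hydride on boron would then need to travel only a short way before the system is committed.

As drawn, from left to right, this step is a transfer of two hydrogens from an amine borane to a carbonyl group. Partner A is `[BH3-:7][NH2+:5]COC`, which bears H5, N5, B7 and H7, and partner B is `[O:1]=[C:9](c1ccoc1)C(F)(F)F`, which bears O1 and C9. In partner A, N5 is bonded to B7, to H5, to a second hydrogen and to the methoxymethyl group, and B7 bears H7 and two further hydrogens. In partner B, C9 is double-bonded to O1 and also carries the trifluoromethyl group and a furan ring. H5 and H7 stand on neighbouring atoms, and the atoms that receive them, O1 and C9, are neighbours too. Comparing the two sides of the drawing, H5-O1 and H7-C9 form, while H5-N5 and B7-H7 break. C9-O1 drops to a single bond, and N5 stays bonded to B7.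

The forecaster reasoned that the step would be strongly exergonic. It expected the transition state to lie early. The forecaster assumed that the hydride would lead and that the proton would lag. The carbon-hydrogen bond at the saddle point should then be long and still forming, and the nitrogen-hydrogen bond should be stretched only slightly from its normal length. For the barrier the forecaster expected an entropic cost of bringing two molecules together into a tight cycle; that cost would stand on top of a low intrinsic electronic barrier.

The energies come next. Here the level is ωB97M-V/def2-TZVP//B3LYP-D3(BJ)/def2-SVP in the gas phase, energies are told in free energy (harmonic, 1 atm) and a barrier is measured from the separated molecules, save where something else is named. For this step the calculation gives a 16.1 kcal/mol barrier at ωB97M-V/def2-TZVP//B3LYP-D3(BJ)/def2-SVP in the gas phase, in free energy (harmonic, 1 atm), above the separated molecules. The blind forecast of 20.0 kcal/mol for the barrier in free energy (harmonic, 1 atm) above the separated molecules at ωB97M-V/def2-TZVP//B3LYP-D3(BJ)/def2-SVP in the gas phase lies 3.9 kcal/mol over the calculated value. For the complete reaction there is a -22.5 kcal/mol reaction energy at ωB97M-V/def2-TZVP//B3LYP-D3(BJ)/def2-SVP in the gas phase, in free energy (harmonic, 1 atm), between the separate, relaxed molecules of the two sides. Each partner also pays for its new shape. The electronic distortion energy of partner B at B3LYP-D3(BJ)/def2-SVP in the gas phase, 16.2 kcal/mol, is smaller than that of partner A, 18.1 kcal/mol. Opposite these costs stands an electronic interaction energy of -39.0 kcal/mol between the two distorted partners at the transition state at B3LYP-D3(BJ)/def2-SVP in the gas phase.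

The geometry comes next, with the bond that H7 makes to C9. The optimised structures have an H7-C9 distance of 1.11 Å at the product end of the path and an H7-C9 distance of 1.39 Å at the transition state. The forecast of 1.55 Å for H7-C9 is 0.16 Å longer than the calculated value. For the bond that H5 leaves at nitrogen, the path holds an H5-N5 distance of 1.03 Å at the reactant end of the path and an H5-N5 distance of 1.11 Å at the transition state. The forecast of 1.08 Å for H5-N5 is 0.03 Å shorter than the calculated value and counts as a hit. The boron-hydrogen bond has a B7-H7 distance of 1.23 Å at the reactant end of the path and a B7-H7 distance of 1.38 Å at the transition state. At the oxygen, the structures have an H5-O1 distance of 1.44 Å and an H5-O1 distance of 0.97 Å at the product end of the path.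

The motion across the saddle point is a single imaginary frequency of 528i cm-1. H7-C9 makes up 52% of the stretching of the four forming and breaking bonds in the imaginary mode, while H5-N5 makes up 8% of the stretching of the four forming and breaking bonds in the imaginary mode.

The distribution of electrons is the next question. Bond orders are Wiberg bond orders in the IAO basis and charges are IAO charges, at B3LYP-D3(BJ)/def2-SVP. The carbonyl oxygen O1 carries -0.42 e on O1 at the reactant end of the path and -0.55 e on O1 at the transition state. The boron atom B7 carries -0.36 e on B7 at the reactant end of the path and -0.16 e on B7 at the transition state.

The hydride side of the exchange comes now. H7-C9 has covered 45% of the way to its product bond order, and B7-H7 has covered 49% of the way to its product bond order. On the proton side, H5-O1 has covered 25% of the way to its product bond order, and H5-N5 has covered 24% of the way to its product bond order. For this pair at H5, along the path H5-O1 and H5-N5 change together. The four forming and breaking bonds have made 36% of their change in bond order on average at the transition state, with a synchronicity of 0.79 at the transition state. Along the path the bonds change in one stage. The blind forecast that the transition state would be early holds: the saddle point is early.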